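What could a forecaster know before any calculation? It had the two structures, the bonds that change, the level, the medium and the question. It had no energy, no length and no charge. Whatever it said about the saddle point had to come from the drawings alone. The drawing in front of it was `FC(F)(F)[C:1]([CH:9]=[C:3]=[O:6])=[O:5].C[C:8]#[CH:4]>>C[c:8]1[o:5][c:1](C(F)(F)F)[cH:9][c:3](=[O:6])[cH:4]1`.

As drawn, from left to right, this step is a [4+2] cycloaddition of an alpha-oxoketene with an alkyne to a 4H-pyran-4-one.

Partner A is `[O:6]=[C:3]=[CH:9][C:1](=[O:5])C(F)(F)F`, which bears C1, C3, O5, O6 and C9, and partner B is `[CH:4]#[C:8]C`, which bears C4 and C8.

What can be read off these structures with certainty? In partner A, C1 carries the trifluoromethyl group and the carbonyl oxygen O5, and it is joined through C9 to the ketene carbon C3, which holds O6. In partner B, the methyl group stands on C8 and the terminal hydrogen on C4. Two bonds form, O5-C8 and C3-C4. The ring of the drawn product has six members. The drawings leave the rest open: how close the reacting atoms stand at the saddle point, where that point lies on the path, and what it costs to get there.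

The forecaster reasoned that C3 would be the natural site of attack. It argued that the neighbouring carbonyl and its trifluoromethyl group would pull electron density out of the four-atom unit. The forecaster judged that the methyl group on C8 would polarise the triple bond, and that C4 would be the more nucleophilic end. The forecaster expected a short C3-C4 contact at the saddle point, while O5-C8 should still be long. The forecaster reasoned that a strongly exothermic step from a reactive ketene should reach its transition state early. The forecaster thought alkynes would be sluggish partners next to alkenes, and it thought the oxygen end would add only weakly. The forecaster concluded that the barrier should carry the mark of both points. The forecaster guessed a figure for each length and for the barrier.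

What has to be known first is where the atoms stand. The optimised saddle point has C3-C4 measuring 1.96 Å at the transition state. The forecast of 2.05 Å for C3-C4 is 0.09 Å longer than the calculated value and counts as a hit.

The oxygen end needs its own check. Here the same structure has O5-C8 measuring 2.39 Å. The forecast of 2.55 Å for O5-C8 is 0.16 Å longer than the calculated value.

A distance needs a yardstick. The finished ring supplies it, with C3-C4 measuring 1.47 Å at the product end of the path and O5-C8 measuring 1.36 Å.

Yet a length is an indirect witness. How much bond is present at that point? Bond orders are Wiberg bond orders in the IAO basis and charges are IAO charges, at B3LYP-D3(BJ)/def2-SVP. The saddle point carries a bond order of 0.41 for C3-C4 at the transition state and a bond order of 0.10 for O5-C8. C3-C4 has covered 38% of the way to its product bond order, and O5-C8 has covered 10% of the way to its product bond order. To place the saddle point on the path, take both bonds: the two forming bonds have made 24% of their change in bond order on average. The blind forecast that the transition state would be early holds: the saddle point is early.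

What about the sequence along the whole path? Along the path the bonds change in one stage, and along the path O5-C8 lags behind C3-C4. A single figure goes with this, a synchronicity of 0.40 at the transition state.

The bonds already present in the reactants need checking too. At the saddle point they stand at a bond order of 2.43 for C8-C4 at the transition state, a bond order of 1.64 for O5-C1 and a bond order of 1.93 for O6-C3. Beside them come a bond order of 1.25 for C1-C9 and a bond order of 1.39 for C9-C3.

That leaves the energy, and a sceptic wants the terms stated before any figure. Unless something else is named, an energy here is an electronic energy at ωB97M-V/def2-TZVP on geometries from B3LYP-D3(BJ)/def2-SVP in the gas phase, and a barrier is counted from the separated molecules.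

Which pair of frontier orbitals has the narrower gap? The gap from the HOMO of partner A to the LUMO of partner B at B3LYP-D3(BJ)/def2-SVP, 9.2 eV, is larger than the gap from the HOMO of partner B to the LUMO of partner A at B3LYP-D3(BJ)/def2-SVP, 5.0 eV.

How much energy lies between the two ends of the step? The calculation arrives at a -58.6 kcal/mol reaction energy in electronic energy between the separate, relaxed molecules of the two sides at ωB97M-V/def2-TZVP//B3LYP-D3(BJ)/def2-SVP in the gas phase.

And how high is the pass between them? The path shows a barrier in electronic energy above the separated molecules at ωB97M-V/def2-TZVP//B3LYP-D3(BJ)/def2-SVP in the gas phase that comes to 17.4 kcal/mol. The blind forecast of 25.0 kcal/mol for the barrier in electronic energy above the separated molecules at ωB97M-V/def2-TZVP//B3LYP-D3(BJ)/def2-SVP in the gas phase lies 7.6 kcal/mol over the calculated value.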